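The bonds to be broken in `COC(=O)[C:7]1=[C:1](F)[C@@H:8]2CC[C@H:9]1[C:3]2=[O:5]>>COC(=O)[C:7]1=[CH:9]CC[CH:8]=[C:1]1F.[C-:3]#[O+:5]` are C8-C3 and C9-C3, and the new double bonds to be made are C8-C1 and C7-C9. As drawn, from left to right, this step is a cheletropic loss of carbon monoxide from a cyclic ketone to a diene. The reactant `COC(=O)[C:7]1=[C:1](F)[C@@H:8]2CC[C@H:9]1[C:3]2=[O:5]` is a bridged bicyclic ketone with C8 and C9 as its bridgehead carbons, each bearing one hydrogen and each a stereocentre. Three bridges link these two atoms: the carbonyl carbon C3, doubly bonded to O5, forms a bridge of one atom; two methylene groups form a second bridge; and C1 and C7, joined by a double bond, form the third. C1 carries a fluorine atom, and C7 carries the methyl ester group. Two molecules stand on the product side. One is `COC(=O)[C:7]1=[CH:9]CC[CH:8]=[C:1]1F`, a six-membered carbocycle whose ring runs through C7, C9, the two methylene carbons, C8 and C1. In this diene, C1-C7 drops to a single bond and links the two double bonds, with fluorine and the ester group on its two ends, while C8 and C9 are the diene's termini and are no longer stereocentres. The other is `[C-:3]#[O+:5]`, carbon monoxide, drawn with a triple bond between C3 and O5, a formal negative charge on C3 and a formal positive charge on O5. Each reaction energy is taken between the separate, relaxed molecules of the two sides; only the level of the energy changes: the geometries are those of B3LYP-D3(BJ)/def2-SVP; the comparison is of electronic energies in the gas phase. From B3LYP-D3(BJ)/def2-SVP to ωB97M-V/def2-TZVP this step's reaction energy goes from 11.4 kcal/mol to 7.6 kcal/mol: a shift of -3.8 kcal/mol. In this class, with 454 steps counted, the same change of level shifts the reaction energy by -4.6 kcal/mol in the median, by -6.5 kcal/mol to -3.4 kcal/mol in eight of ten; this step is among those counted and lies inside that span. Given a further step of the class, the estimate of the reaction energy at ωB97M-V/def2-TZVP is the value at B3LYP-D3(BJ)/def2-SVP less 4.6 kcal/mol, give or take 1.9 kcal/mol (how far the span above reaches from its median); the margin is on the shift between the two levels alone, not on how accurate either level is. Worked on this step, 11.4 kcal/mol less 4.6 kcal/mol makes 6.8 kcal/mol; the calculation at ωB97M-V/def2-TZVP has 7.6 kcal/mol, a gap of 0.8 kcal/mol, inside the margin.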